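Student: How high is the barrier when the amine nitrogen closes onto the enediol carbon, and how near did a guess from the structures alone come?

The forecaster could see the drawn reactant `C=C(/[C:1](O)=[C:8](\C)O)[NH:2]C` and the drawn product `C=C1[C-:1](O)[C@:8](C)(O)[N@@H+:2]1C`, the bonds that change, and the method to be used. It saw no energy, no distance and no charge from the calculation. The drawings themselves say this much. N2 carries a methyl group and a hydrogen and sits on the carbon that bears the exocyclic methylene group. That carbon is joined to C1, and C1 is doubly bonded to C8. C8 carries a methyl group and a hydroxyl group, and C1 carries a hydroxyl group as well. In the step N2-C8 forms, so a ring of four atoms closes. C1-C8 drops to a single bond. No proton moves, so the product is drawn with a positive formal charge on N2 and a negative one on C1.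

The forecaster reasoned that a ring of four atoms would force the nitrogen lone pair to approach C8 at a poor angle. It reasoned that the separated charges of the product would have nothing around them to screen them, so that the product should lie high above the reactant. The forecaster thought that the hydroxyl group on C8 would push electron density into the double bond and should make C8 a poor target for nitrogen. The methyl group on N2 was expected to help the attack only slightly. From all this the forecaster concluded that the barrier should be very high, that the transition state should come late, and that the new bond should already be short there.

Now to the calculation, and to geometry before energy. The saddle point shows an N2-C8 distance of 1.84 Å at the transition state, and the closed ring shows an N2-C8 distance of 1.59 Å at the product end of the path. A word on definitions: the charges are IAO charges and the bond orders are of Wiberg's kind, in the IAO basis, at B3LYP-D3(BJ)/def2-SVP. The calculation gives an N2-C8 bond order of 0.55 at the transition state and a C1-C8 bond order of 1.10. As a measure of progress, N2-C8 stands at 69% of its change in bond order. The calculation also puts -0.34 e on N2 at the reactant end of the path and -0.18 e on N2 at the transition state.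

For the energies a convention is needed: the level is ωB97M-V/def2-TZVP//B3LYP-D3(BJ)/def2-SVP in the gas phase and the energies are given in electronic energy, unless something else is named; a barrier is counted from the minimum at the reactant end of the path. The calculation gives a barrier of 55.3 kcal/mol in electronic energy above the minimum at the reactant end of the path at ωB97M-V/def2-TZVP//B3LYP-D3(BJ)/def2-SVP in the gas phase. For the whole step it gives a reaction energy of 49.0 kcal/mol in electronic energy between the minima at the two ends of the path at ωB97M-V/def2-TZVP//B3LYP-D3(BJ)/def2-SVP in the gas phase.

Then the verdicts, item by item. On the position of the saddle point: the blind forecast that the transition state would be late holds: the saddle point is late. On the length of the new bond: the blind forecast of 1.85 Å for N2-C8 at the transition state came out 0.01 Å too long, which counts as a hit. On the barrier: the blind forecast of 45.0 kcal/mol for the barrier in electronic energy above the minimum at the reactant end of the path at ωB97M-V/def2-TZVP//B3LYP-D3(BJ)/def2-SVP in the gas phase came out 10.3 kcal/mol too low.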